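In `C[N+:8](C)([O-:2])[CH2:1]/[CH:9]=[CH:7]/c1cccc(F)c1>>C[N:8](C)[O:2][C@@H:7](c1cccc(F)c1)[CH:9]=[CH2:1]`, the bond to be made is C7-O2 and the bond to be broken is C1-N8. The step drawn here, read from left to right, is a [2,3]-Meisenheimer rearrangement of an allylic amine oxide. The reactant carries a formal positive charge on N8 and a formal negative charge on O2. N8 bears two methyl groups, O2 and the methylene carbon C1. C1 is joined to C9, and C9 is joined by a trans double bond to C7, which bears one hydrogen and a phenyl ring with fluorine meta to the point of attachment. O2 and C7, the two ends of the chain O2, N8, C1, C9, C7, are the atoms that meet in the new bond. C7-C9 drops to a single bond and C9-C1 rises to a double bond. In the product both formal charges are gone: N8 is a neutral nitrogen bearing the two methyl groups and O2. C7 is a stereocentre drawn as one configuration, with hydrogen, the fluorinated phenyl ring, O2 and C9 as its four substituents. C1 is the terminal methylene of a vinyl group. The barriers told here are electronic energies, all at B3LYP-D3(BJ)/def2-SVP; each barrier stands above the reactant at its lowest located minimum; nothing was optimised in a solvent model: the gas-phase geometries are kept, and the energy in such a model is computed on them as they are. For this step the calculation gives a barrier of 9.2 kcal/mol in the gas phase and of 11.7 kcal/mol in a conductor-like polarizable continuum model of toluene, and the shift is +2.5 kcal/mol. In the class as counted, 45 steps, the shift of the barrier has +2.4 kcal/mol as its median and +1.0 kcal/mol to +3.2 kcal/mol as the span of eight in ten; this step belongs to those counted and lies within that span. Turning to a further step of this class, the estimate of the barrier in the conductor-like model of toluene is the value in the gas phase plus 2.4 kcal/mol, plus or minus 1.4 kcal/mol, the farthest that the span runs from its median; the margin is as wide as the shift scatters in the class and says nothing of a model's accuracy; the margin of this class is larger than half of its median shift (1.4 kcal/mol against 2.4 kcal/mol): in eight of ten counted steps the barrier shifts the same way, by +1.0 kcal/mol at one end and +3.2 kcal/mol at the other. Worked through for this step, 9.2 kcal/mol plus 2.4 kcal/mol equals 11.6 kcal/mol; the calculation in the conductor-like model of toluene gives 11.7 kcal/mol, and that leaves 0.1 kcal/mol, inside the margin; had nothing been added, 2.5 kcal/mol would lie between the two. On the same geometries the more reliable ωB97M-V/def2-TZVP gives this step a gas-phase barrier of 20.4 kcal/mol.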